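A: For this step, how far does the barrier depend on the level of theory?

B: Two bonds have to be made in `CC[C:6]#[N+:7][N-:9]C.c1ccc([N:1]=[C:3]=[S:5])cc1>>CC[c:6]1[n:7][n:9](C)/[c:3](=[N:1]\c2ccccc2)[s:5]1`: C6-S5 and N9-C3. No bond has to break outright; S5-C3 drops to a single bond, and C6-N7 drops from a triple to a double bond. C6, N7 and N9 form a three-atom chain in the first molecule, and C3 and S5 are neighbours in the second, so a five-membered ring closes in the product. N1 bears the phenyl group, stays doubly bonded to C3 and remains outside that ring. The ethyl group stays on C6 and the methyl group on N9.

The step drawn here, read from left to right, is a 1,3-dipolar cycloaddition of a nitrile imine to an isothiocyanate.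

Before any number, let us be clear about what stays fixed. The saddle point and the minima on both sides were optimised at B3LYP-D3(BJ)/def2-SVP, and every other level is a single point on those geometries. Three things are then open. How high is the barrier at each level? What does the reaction energy come to at each? And how far does each single point stand from the geometry's own level?

Start with the barrier. Unless the sentence names something else, read every energy as electronic energy at B3LYP-D3(BJ)/def2-SVP in the gas phase and every barrier as measured from the separated molecules. The geometry's own level yields a barrier that comes to 2.4 kcal/mol above the separated molecules, in electronic energy at B3LYP-D3(BJ)/def2-SVP in the gas phase.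

Now the single points, one at a time. The first brings a barrier that comes to 5.0 kcal/mol above the separated molecules, in electronic energy at M06-2X/6-31G(d)//B3LYP-D3(BJ)/def2-SVP in the gas phase. What does the second level give for this saddle point? It carries two numbers, a barrier that comes to 1.9 kcal/mol above the separated molecules, in electronic energy at PBE0-D3(BJ)/def2-SVP//B3LYP-D3(BJ)/def2-SVP in the gas phase, and a barrier that comes to 10.4 kcal/mol above the complex of the two partners, in electronic energy at PBE0-D3(BJ)/def2-SVP//B3LYP-D3(BJ)/def2-SVP in the gas phase. Keep basis-set superposition in mind: with a double-zeta basis, partners that sit close use each other's basis functions, so the complex and the saddle point both come out a few kcal/mol too low relative to the separated molecules. One level remains, with another basis set. The third single point arrives at a barrier that comes to 4.7 kcal/mol above the separated molecules, in electronic energy at PBE0-D3(BJ)/def2-TZVP//B3LYP-D3(BJ)/def2-SVP in the gas phase.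

Now the two ends of the step. The geometry's own level yields a reaction energy that comes to -56.0 kcal/mol between the separate, relaxed molecules of the two sides, in electronic energy at B3LYP-D3(BJ)/def2-SVP in the gas phase. The first single point brings a reaction energy that comes to -62.1 kcal/mol between the separate, relaxed molecules of the two sides, in electronic energy at M06-2X/6-31G(d)//B3LYP-D3(BJ)/def2-SVP in the gas phase. The second shows a reaction energy that comes to -64.8 kcal/mol between the separate, relaxed molecules of the two sides, in electronic energy at PBE0-D3(BJ)/def2-SVP//B3LYP-D3(BJ)/def2-SVP in the gas phase, and the third a reaction energy that comes to -62.0 kcal/mol between the separate, relaxed molecules of the two sides, in electronic energy at PBE0-D3(BJ)/def2-TZVP//B3LYP-D3(BJ)/def2-SVP in the gas phase.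

That leaves the shifts, taken in the same order. For the first single point, in electronic energy in the gas phase, the change from B3LYP-D3(BJ)/def2-SVP to M06-2X/6-31G(d)//B3LYP-D3(BJ)/def2-SVP raises the barrier, counted from the separated molecules, by 2.6 kcal/mol. For the second, in electronic energy in the gas phase, the change from B3LYP-D3(BJ)/def2-SVP to PBE0-D3(BJ)/def2-SVP//B3LYP-D3(BJ)/def2-SVP moves the barrier, counted from the separated molecules, by 0.5 kcal/mol: the two values count as about the same. For the third, in electronic energy in the gas phase, the change from B3LYP-D3(BJ)/def2-SVP to PBE0-D3(BJ)/def2-TZVP//B3LYP-D3(BJ)/def2-SVP raises the barrier, counted from the separated molecules, by 2.3 kcal/mol.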